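`C=[C:9]([C:8](=O)[OH:3])[C:2](C)=O`

What happens to the atoms when this acid splits in two, and what do I take from its barrier?

The ring of atoms in which the bonds change has four members at the saddle point, C2, O3, C8 and C9, and it belongs to this reaction: `C=[C:9]([C:8](=O)[OH:3])[C:2](C)=O>>C[C:2](=O)[OH:3].C=[C:9]=[C:8]=O`. A carbon-oxygen bond forms, a carbon-carbon bond breaks, a carbon-oxygen bond breaks and a carbon-carbon single bond becomes a double bond: this step and the other members of its class, steps that start from one molecule, taken from two public data sets and computed anew, share this pattern of bonds. In the steps of one class the same bonds change and the same ones share an atom; the members have at most 10 non-hydrogen atoms.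

Start from the reactant, `C=[C:9]([C:2](C)=O)[C:8](=O)[OH:3]`, a single molecule with a carboxylic acid group and a ketone group on one alkene carbon. That carbon is C9. Its three neighbours are a methylene end, held by a double bond, the acid carbon C8 and the ketone carbon C2. C8 bears a carbonyl oxygen and the hydroxyl oxygen O3, and C2 bears a carbonyl oxygen and a methyl group. O3 is the one oxygen among the four ring atoms, and it carries the acid's hydrogen.

Now the changes, each between labelled atoms. C8-O3 breaks and C2-O3 forms. C2-C9 breaks. C8-C9 rises to a double bond.

Two molecules come out of the step. In acetic acid, `C[C:2](=O)[OH:3]`, C2 now bears O3 in place of C9, beside its methyl group and carbonyl oxygen. In the other product, `C=[C:9]=[C:8]=O`, C9 now bears two double bonds, one to the methylene end and one to C8, and C8 bears two double bonds, one to C9 and one to its carbonyl oxygen.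

In this class one molecule passes through the saddle point; level, geometries and harmonic frequencies: B3LYP-D3(BJ)/def2-SVP; an ideal gas, 298.15 K, 1 atm; barriers count from the minimum at the reactant end of the path. A Gibbs free energy of activation adds to the electronic barrier the changes in zero-point energy, thermal enthalpy and, times minus the temperature, entropy. This step's barrier: 64.8 kcal/mol in electronic energy, 63.2 kcal/mol in free energy; the correction is -1.6 kcal/mol. -2.8 kcal/mol is the median correction over 325 of the class's steps, and -4.6 kcal/mol to -1.5 kcal/mol holds four in five of them; the step told here lies inside that range. With 2.8 kcal/mol taken off, the electronic barrier met the barrier in free energy within 1.8 kcal/mol in at least four of five counted steps; the same serves for a further step of the class. On this step the rule predicts 62.0 kcal/mol, the calculation finds 63.2 kcal/mol, 1.2 kcal/mol away, inside the margin.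

How often such an estimate holds was counted on some computed cases of the class; for further cases it may hold less often.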